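At what point of its path does the saddle point of `O=[C:3]=[CH:6]F.FC(F)[CH:9]=[O:1]>>O=[C:3]1[C@H:6](F)[C@@H:9](C(F)F)[O:1]1` lie, and how does that point stand among the steps of its class?

Two bonds have to be made, C6-C9 and C3-O1, and no bond is lost outright: C6-C3 drops to a single bond, and C9-O1 drops to a single bond. As drawn, from left to right, this step is a [2+2] cycloaddition of a ketene with a carbonyl compound to a beta-lactone.

The ketene is `O=[C:3]=[CH:6]F`. Its chain runs from an unlabelled oxygen through C3 to C6, with a double bond on each side of C3. C3 carries no substituent: its only neighbours are that oxygen and C6. C6, the end carbon of the chain, carries one fluorine atom and one hydrogen atom. The carbonyl compound is `FC(F)[CH:9]=[O:1]`, an aldehyde. Its carbonyl carbon, C9, is double-bonded to O1 and carries one hydrogen atom and a difluoromethyl group. O1 carries no substituent. Fluorine therefore sits directly on one reacting carbon, C6, while on the aldehyde side the two fluorine atoms sit on the carbon next to C9.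

The new bonds pair the atoms crosswise. C6-C9 forms between the carbon bearing fluorine and the carbon bearing the difluoromethyl group. C3-O1 forms between the central carbon of the ketene and the oxygen of the aldehyde. Each molecule thus gives two neighbouring atoms to the new skeleton.

The product is `O=[C:3]1[C@H:6](F)[C@@H:9](C(F)F)[O:1]1`, which has a four-membered ring made of C3, C6, C9 and O1. The unlabelled oxygen stays on C3 as a carbonyl oxygen outside the ring, so C3 is now bonded to that oxygen, to C6 and to O1. O1 is the ring oxygen, bonded to C3 and C9. C6 keeps its fluorine and hydrogen atoms, and C9 keeps its hydrogen atom and the difluoromethyl group, so the two substituted carbons stand side by side in the ring. As drawn, C6 and C9 are both stereocentres.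

At B3LYP-D3(BJ)/def2-SVP in the gas phase: electronic energies, counted from the complex of the two partners; a bond's progress is the share made of its change in Wiberg bond order between the path's two ends. This step's barrier is 11.2 kcal/mol and its reaction energy -44.5 kcal/mol. The saddle point has C6-C9 at 2.26 Å (bond order 0.27) and C3-O1 at 2.00 Å (bond order 0.27). The 342 steps of its class, computed alike, have a median of 34% for how far the two forming bonds have come at the saddle point, and eight of ten lie between 29% and 41%; here it is 26% on the mean: this step lies under the lower end of that span. These steps split at their median reaction energy, -30.7 kcal/mol: the more downhill half has its saddle points at a median of 32%, the other half at 36%: 4 points apart, the more downhill half the less far along, but step by step the tie is weak (a correlation of +0.33 between reaction energy and progress; under +0.50): in this class the two halves do not part clearly; this step is of the more downhill half. Beside two other classes computed alike, from the most downhill on, each with its median reaction energy and the median of how far the bonds have come at its saddle points: 57 steps of the kind a 1,3-dipolar cycloaddition of an azomethine imine to an alkyne: -58.7 kcal/mol, 24%; this step's own class, 342 steps: -30.7 kcal/mol, 34%; 509 steps of the kind a Cope rearrangement: -2.0 kcal/mol, 49%. Within 7 points of the median of this step's class: there lie eight of ten or more of its steps, and so much a next step of the class has to allow for.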